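I have one step to solve: `COC(=O)[C:8](C#N)=[N+:2]=[N-:3].C/[N:7]=[CH:5]/CC(F)F>>COC(=O)[C@@:8]1(C#N)[N:2]=[N:3][N:7](C)[C@@H:5]1CC(F)F`. Partner A is `COC(=O)[C:8](C#N)=[N+:2]=[N-:3]`, which bears N2, N3 and C8, and partner B is `C/[N:7]=[CH:5]/CC(F)F`, which bears C5 and N7. I go straight to the frontier orbitals. What follows is electronic energy at B3LYP-D3(BJ)/def2-SVP in the gas phase wherever nothing else is named, with each barrier counted from the separated molecules. In the calculation, partner A has the HOMO of partner A at -7.4 eV and the LUMO of partner A at -2.9 eV. Partner B has the HOMO of partner B at -7.1 eV and the LUMO of partner B at -0.5 eV. Two pairings are open to me, each HOMO with the LUMO of the other partner. Which gap do I work with? The gap from the HOMO of partner A to the LUMO of partner B, 7.0 eV, is larger than the gap from the HOMO of partner B to the LUMO of partner A, 4.2 eV. I note that and turn to the drawing.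

The step drawn here, read from left to right, is a 1,3-dipolar cycloaddition of a diazo compound to an imine. I read off the atoms now. C8 carries the ester group and the cyano group, and it is bonded to N2, which is bonded to N3. N7 carries a methyl group. C5 carries a hydrogen and a methylene group, and that methylene leads on to a carbon with two fluorines. Two bonds form: C8-C5 and N3-N7. C8-N2 drops to a single bond. C5-N7 drops to a single bond. C8, N2, N3, N7 and C5 make a ring of five atoms in the product.

That gives me my questions. How do the bonds change along the path? How long are the new bonds at the saddle point? How far has each come? Along the path the bonds change in one stage. The optimised structure has lengths of 2.11 Å for C8-C5 and 1.95 Å for N3-N7 at the transition state. Now I need a measure of progress. By bond order is meant the Wiberg bond order in the IAO basis, by charge the IAO charge. C8-C5 has covered 45% of the way to its product bond order at the transition state, and N3-N7 has covered 38% of the way to its product bond order. On average the two forming bonds stand at 42% of their change in bond order. The bonds already present in the drawing stand at a bond order of 1.06 for C8-N2, a bond order of 1.44 for C5-N7 and a bond order of 2.30 for N2-N3. Where between reactant and product am I? The transition state is central.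

Which partner gives electrons? Partner B has given up 0.03 e of charge at the transition state, and partner A has taken up 0.03 e of charge at the transition state.

Next, the price of bending each partner into shape. In the calculation, the electronic distortion energy of partner A at B3LYP-D3(BJ)/def2-SVP in the gas phase, 32.5 kcal/mol, is larger than that of partner B, 11.9 kcal/mol. Computed against that cost is an electronic interaction energy of -23.8 kcal/mol between the two distorted partners at the transition state at B3LYP-D3(BJ)/def2-SVP in the gas phase. How high is the climb, then? The calculation gives a 20.5 kcal/mol barrier in electronic energy above the separated molecules at B3LYP-D3(BJ)/def2-SVP in the gas phase. Where does the step end? The computed end point is a -17.4 kcal/mol reaction energy in electronic energy between the separate, relaxed molecules of the two sides at B3LYP-D3(BJ)/def2-SVP in the gas phase.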